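On seeing the structures, the forecaster thought of an exchange between two carbonyl groups. The reaction as drawn is `NC(C[C:8](=O)[OH:4])[CH:3]=[O:6]>>NC1C[C:8](=O)[O:6][CH:3]1[OH:4]`. The reactant is an open chain. Its aldehyde group holds C3 and O6, and its carboxyl group holds C8 and the hydroxyl oxygen O4. Two carbons link C3 to C8, and the one next to C3 bears an amino group. The product is a five-membered ring made of C3, O6, C8 and the two linking carbons; it keeps the carbonyl group on C8, and the hydroxyl group now stands on C3. Reading the two sides against each other, C3-O4 forms, C8-O6 forms and C8-O4 breaks, while C3-O6 drops to a single bond.

The forecaster pictured all of these changes running through one four-centre arrangement of C3, O6, C8 and O4. The forecaster judged that arrangement to be strongly polar and geometrically cramped. It reasoned that O6 would have to approach C8 while O4 swung from C8 toward C3. The forecaster argued that both carbonyl pi systems would be disrupted at once. Nothing in the molecule was thought to stabilise the developing charges. The forecaster mistook the amino group, which is inductively withdrawing, for an inductive donor that should assist only weakly, and thought the methylene next to C8 should stay inert. The hydroxyl hydrogen should remain on O4, so no proton relay would soften the passage. From these points the forecaster inferred a figure for the barrier. The forecaster also expected a roughly synchronous transition state. C8-O4 should be stretched there, and C8-O6 should already be drawn in, each to a guessed length. Both sides of the exchange should be about equally far along, so the transition state would sit centrally on the path.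

For the energies of the calculation, the level is ωB97M-V/def2-TZVP//B3LYP-D3(BJ)/def2-SVP in the gas phase and the energies are given in electronic energy, unless something else is named; a barrier is counted from the minimum at the reactant end of the path. The energy balance of the step is a reaction energy of -6.9 kcal/mol in electronic energy between the minima at the two ends of the path at ωB97M-V/def2-TZVP//B3LYP-D3(BJ)/def2-SVP in the gas phase. For the climb to the saddle point, on the geometries optimised at B3LYP-D3(BJ)/def2-SVP, the saddle point's and those of the minima on both sides, the barrier in electronic energy above the minimum at the reactant end of the path in the gas phase comes to 49.3 kcal/mol at B3LYP-D3(BJ)/def2-SVP, 50.8 kcal/mol at M06-2X/def2-TZVP and 47.4 kcal/mol at ωB97M-V/def2-TZVP. The blind forecast of 42.0 kcal/mol for the barrier in electronic energy above the minimum at the reactant end of the path at ωB97M-V/def2-TZVP//B3LYP-D3(BJ)/def2-SVP in the gas phase was 5.4 kcal/mol too low. The path runs in one stage.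

The geometry of the saddle point comes next, beginning with the bond that breaks at the carboxyl carbon. The chain starts with C8-O4 at 1.36 Å at the reactant end of the path, and the optimised saddle point has C8-O4 at 1.82 Å at the transition state. On this bond, the forecast of 1.85 Å for C8-O4 was 0.03 Å too long, which counts as a hit. The ring bond to the same carbon closes in the same step. It ends with C8-O6 at 1.37 Å at the product end of the path, and the saddle point has C8-O6 at 1.99 Å at the transition state. The forecast of 1.75 Å for C8-O6 was 0.24 Å too short. The bond that carries the hydroxyl oxygen over to the aldehyde carbon remains. The computed structures have C3-O4 at 1.72 Å and C3-O4 at 1.39 Å at the product end of the path.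

How far each bond has come needs a measure of its own: the bond orders are of Wiberg's kind, in the IAO basis and the charges are IAO charges, at B3LYP-D3(BJ)/def2-SVP. The saddle point carries a C3-O4 bond order of 0.54 at the transition state, a C8-O6 bond order of 0.30 and a C8-O4 bond order of 0.44. Beside them stands the old carbonyl bond, with a C3-O6 bond order of 1.37. C3-O4 has made 55% of its change in bond order, and C8-O6 has made 29% of its change in bond order. In the same geometry, C8-O4 has made 58% of its change in bond order. At the transition state, C8-O6 is less advanced than C3-O4. Likewise, at the transition state, C8-O6 is less advanced than C8-O4. On average the three forming and breaking bonds stand at 47% of their change in bond order at the transition state, with a synchronicity of 0.81 at the transition state. With C8-O6 lagging, the exchange is less synchronous, and its two sides less evenly advanced, than the forecaster expected. As to the place of the saddle point along the path, the blind forecast that the transition state would be central holds: this is a central transition state.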